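Bonds to make and break, by label, come straight off the drawing: `O=[C:1]=[C:8](Cl)Cl.CCC[CH:9]=[O:6]>>CCC[C@@H:9]1[C:8](Cl)(Cl)[C:1](=O)[O:6]1`. The step drawn here, read from left to right, is a [2+2] cycloaddition of a ketene with a carbonyl compound to a beta-lactone. Two bonds have to be made, C8-C9 and C1-O6, while C8-C1 drops to a single bond and C9-O6 drops to a single bond. No bond is cut outright.

The left-hand partner is dichloroketene, `O=[C:1]=[C:8](Cl)Cl`. C1 is its central carbon, with two double bonds, one to the unlabelled oxygen and one to C8, and no other substituent. C8 is the terminal carbon and carries two chlorines. The right-hand partner is butanal, `CCC[CH:9]=[O:6]`. C9 is its carbonyl carbon and bears one hydrogen and the propyl chain, and O6 is double-bonded to C9 and carries nothing else. The pairing as drawn joins the chlorine-bearing carbon to the aldehyde carbon, and the central ketene carbon to the aldehyde oxygen. The two chlorines, the propyl chain and the hydrogen on C9 keep their bonds on both sides of the arrow, and so does the outer oxygen on C1, apart from being the one double bond left at that carbon.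

The product, `CCC[C@H:9]1[O:6][C:1](=O)[C:8]1(Cl)Cl`, holds one new ring of four atoms: C9, C8, C1 and O6. C1 is now the lactone carbonyl carbon, with O6 as the ring oxygen on it. C8 bears its two chlorines between C1 and C9. C9, with its hydrogen and propyl chain, is now a stereocentre, drawn as a single configuration.

Both barriers are electronic energies in the gas phase, counted from the separated molecules, on geometries from B3LYP-D3(BJ)/def2-SVP. From B3LYP/def2-SVP to B3LYP-D3(BJ)/def2-SVP this step's barrier goes from 22.5 kcal/mol to 15.7 kcal/mol: by -6.8 kcal/mol. In its class, 357 steps computed alike, the same change comes to -5.8 kcal/mol in the median and to between -7.6 kcal/mol and -4.4 kcal/mol in eight of ten: this step lies inside that span. For a next step of this class computed alike: add the class's median to the barrier at B3LYP/def2-SVP and allow for 1.8 kcal/mol: so near the sum came to the barrier at B3LYP-D3(BJ)/def2-SVP in eight of ten or more of these steps. Tried on this step: 16.7 kcal/mol expected, 15.7 kcal/mol found at B3LYP-D3(BJ)/def2-SVP: off by 1.0 kcal/mol, inside the allowance.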